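`[H]/[N:8]=[CH:9]/C.N[C:6]1([CH3:7])C[CH2:2]1`

One change between the two reactions: the group on C6 of the cyclopropane is an amino group in `CC1(N)CC1` and a methyl group in `CC1(C)CC1`. The partner is `[H]/N=C/C` both times. For the amino member the labelled reaction is `[H]/[N:8]=[CH:9]/C.N[C:6]1([CH3:7])C[CH2:2]1>>C[CH:9]([NH2:8])[CH2:2]C[C:6](N)=[CH2:7]`.

Reading the drawing. C6 is a ring carbon, and it carries the methyl carbon C7 as well as the varied group. C6-C2 breaks, which opens the three-membered ring. C2-C9 forms to the imine carbon. C7-H7 breaks and H7-N8 forms, which puts the hydrogen on nitrogen. In the product C6-C7 is drawn as a double bond and C9-N8 as a single bond. The varied group is attached directly to an atom that gives up a bond. At the saddle point the reacting atoms form a ring of six atoms.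

Questions to keep open. What does the swap do to the barrier? How far has each of the four bonds come at each saddle point? How evenly do they change?

Conventions before any energy: the level is B3LYP-D3/TZVP in the gas phase and the energies are given in electronic energy, unless something else is named; a barrier is counted from the separate reactants, each as the data set optimised it on its own. The energies are the RGD1 data set's own, at B3LYP-D3/TZVP; the set assigned each saddle point to its reaction with a trained classifier and reports no path followed from any of them at a DFT level; bond orders and charges are ours, at B3LYP-D3(BJ)/def2-SVP on the data set's geometries.

On the barrier, going from the methyl member to the amino member lowers the barrier in electronic energy at B3LYP-D3/TZVP in the gas phase (above the separate reactants, each as the data set optimised it on its own) by 11.0 kcal/mol, from 58.8 kcal/mol to 47.8 kcal/mol.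

For everything on bond changes, the bond orders are of Wiberg's kind, in the IAO basis, at B3LYP-D3(BJ)/def2-SVP on the data set's geometries.

The bond at the substituted carbon is my opening check: the share of its change in bond order that C6-C2 has made at the transition state of the methyl member, 54%, is smaller than that at the transition state of the amino member, 75%. Within the amino member, at the transition state of the amino member, C6-C2 is further along than C2-C9, and at the transition state of the amino member, C7-H7 is less advanced than C6-C2.

Next the hydrogen on the neighbouring carbon C7: the share of its change in bond order that C7-H7 has made at the transition state of the methyl member, 60%, is larger than that at the transition state of the amino member, 29%. At its receiving nitrogen, the share of its change in bond order that H7-N8 has made at the transition state of the amino member, 25%, is smaller than that at the transition state of the methyl member, 55%. Within the methyl member, at the transition state of the methyl member, C7-H7 and H7-N8 are about equally far along, and C7-H7 is further along than C2-C9 at the transition state of the methyl member.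

How evenly do the four bonds change? By the computed index, the synchronicity at the transition state of the methyl member, 0.92, is larger than that at the transition state of the amino member, 0.73. Averaged over the four, the mean share of their change in bond order that the four forming and breaking bonds have made at the transition state of the methyl member, 52%, is larger than that at the transition state of the amino member, 45%. On position, the transition state is central in both members.

On the product side of the step, the reaction energy in electronic energy at B3LYP-D3/TZVP in the gas phase (between the molecules of the two sides, each as the data set optimised it on its own) for the methyl member, -23.7 kcal/mol, is higher than that for the amino member, -28.7 kcal/mol.

That leaves the new carbon-carbon bond: the share of its change in bond order that C2-C9 has made at the transition state of the methyl member, 40%, is smaller than that at the transition state of the amino member, 52%.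

Does the share that C2-C9 has made go along with the barrier here?

In this pair the lower barrier in electronic energy at B3LYP-D3/TZVP in the gas phase goes with the larger share of its change in bond order that C2-C9 has made at the transition state.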